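Which bonds have to be made and which broken when these two molecules react, `CC(=O)[CH:6]=[N+:4]=[N-:8].C[C:3](C1CC1)=[S:9]>>CC(=O)[C@H:6]1[N:4]=[N:8][C@@:3](C)(C2CC2)[S:9]1`?

As drawn, from left to right, this step is a 1,3-dipolar cycloaddition of a diazo compound to a thiocarbonyl group.

Two new bonds are needed, C6-S9 and N8-C3, and they join the two ends of the diazo unit to the two ends of the thiocarbonyl group. No bond breaks outright: C6-N4 drops to a single bond, and S9-C3 drops to a single bond. Now look at the molecules that carry these bonds. The diazo compound `CC(=O)[CH:6]=[N+:4]=[N-:8]` is a short chain. Its C6 bears one hydrogen and an acetyl group and is doubly bonded to N4, which has the formal positive charge and is doubly bonded to the terminal N8, which has the formal negative charge. The thiocarbonyl compound `C[C:3](=[S:9])C1CC1` has C3 doubly bonded to S9, and C3 also bears a methyl group and a cyclopropyl ring. The product `CC(=O)[C@H:6]1[N:4]=[N:8][C@@:3](C)(C2CC2)[S:9]1` is one neutral molecule built on a five-membered ring that runs C6, N4, N8, C3, S9 and back to C6, with a double bond between N4 and N8. Both C6 and C3 are drawn as stereocentres in it.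

Electronic energies in the gas phase are used throughout; reaction energies are differences between the separate, relaxed molecules of the two sides; one set of geometries, optimised at B3LYP-D3(BJ)/def2-SVP, serves both levels. From B3LYP/def2-SVP to B3LYP-D3(BJ)/def2-SVP this step's reaction energy goes from -8.4 kcal/mol to -17.6 kcal/mol: a shift of -9.2 kcal/mol. Over 71 counted steps of this class, the median shift is -8.1 kcal/mol, with eight of ten between -9.5 kcal/mol and -6.2 kcal/mol; among those counted, this step lies inside that span. With a further step of this class in hand, the reaction energy at B3LYP-D3(BJ)/def2-SVP is estimated as the one at B3LYP/def2-SVP less 8.1 kcal/mol, with a margin of 1.9 kcal/mol, as far as that span reaches from the median; that margin is on the change of level alone. For this step the rule yields -8.4 kcal/mol less 8.1 kcal/mol, that is -16.5 kcal/mol; the calculation at B3LYP-D3(BJ)/def2-SVP has -17.6 kcal/mol; the difference, 1.1 kcal/mol, is inside the margin.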